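`CO[B:9](OC)[CH2:3]/[CH:7]=[CH:6]/C.FC(F)[CH:1]=[O:8]`

Two methoxy groups sit on B9 of the dimethyl allylic boronate `CO[B:9](OC)[CH2:3]/[CH:7]=[CH:6]/C`, and the same boron carries the methylene carbon C3. C3 is joined to C7, C7 is double-bonded to C6, and C6 bears a methyl group and one hydrogen. The partner `FC(F)[CH:1]=[O:8]` is an aldehyde: its carbonyl carbon C1 carries one hydrogen and a difluoromethyl group, and its carbonyl oxygen is O8. The reaction runs in one step, and in its transition state the reacting atoms B9, O8, C1, C6, C7 and C3 form a ring of six atoms, in the shape of a boat. In this step C6-C1 forms between the alkene carbon that bears the methyl group and the aldehyde carbon, B9-O8 forms between boron and the carbonyl oxygen, and C3-B9 breaks. The carbon-oxygen bond O8-C1 drops to a single bond, C6-C7 drops to a single bond, and C7-C3 rises to a double bond. The product `CO[B:9](OC)[O:8][C@@H:1](C(F)F)[C@H:6](C)[CH:7]=[CH2:3]` is a borate with three oxygen atoms on B9, C1 and C6 are now stereocentres, and C3 is the methylene end of a new terminal alkene. Of this reaction's class 37 reactions are computed by us and summarised on a card (the numbers of one class's reactions, counted together); each is, as drawn, an allylboration of an aldehyde; they all pair 2-allyl-1,3,2-dioxaborolane with an aliphatic aldehyde, or a dimethyl allylic boronate with an aliphatic aldehyde or oxazole-2-carbaldehyde; for each the path counted is the one that passes through a boat-shaped saddle point. Energies are electronic energies at ωB97M-V/def2-TZVP//B3LYP-D3(BJ)/def2-SVP in the gas phase; a barrier counts from the separated molecules. Eight of ten barriers of the card lie between 9.1 kcal/mol and 14.3 kcal/mol; the median is 11.7 kcal/mol. How far the median of the others carries as an estimate, the members show: left out in turn and given it, they are missed by 1.8 kcal/mol on the mean; for 62% of them it lies within two kcal/mol. This reaction's own estimate, made without it, is 11.7 kcal/mol. This reaction's own calculation finds a barrier of 10.5 kcal/mol. The range of eight in ten of the card's barriers has this one inside it. The estimate stands 1.2 kcal/mol too high, which is smaller than the 1.8 kcal/mol that the card errs by on the mean. At the saddle point, eight of ten of the card's reactions show C6-C1 at 2.22 Å to 2.38 Å; estimate 2.27 Å, calculation 2.38 Å; eight of ten of the card's reactions show B9-O8 at 1.52 Å to 1.62 Å; estimate 1.56 Å, calculation 1.64 Å; eight of ten of the card's reactions show C3-B9 at 1.72 Å to 1.81 Å; estimate 1.77 Å, calculation 1.73 Å.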